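`C/[N:3]=[N+:2](\C)[N-:6]C(=O)C(F)(F)F.FC[C:8]#[CH:5]>>C[N:3]1[N:2](C)[N:6](C(=O)C(F)(F)F)[C:8](CF)=[CH:5]1`

`CC(=O)[N-:6]/[N+:2](C)=[N:3]/C.FC[C:8]#[CH:5]>>CC(=O)[N:6]1[N:2](C)[N:3](C)[CH:5]=[C:8]1CF`

Read from left to right, both reactions drawn here are of one class: each is a 1,3-dipolar cycloaddition of an azimine to an alkyne.

One group separates the two drawings: the trifluoroacetyl member has a trifluoroacetyl group on N6, where the acetyl member has an acetyl group. Three fluorines in one stand where three hydrogens stand in the other, on the carbon next to the carbonyl. The rest of the two drawings is identical. Each azimine is a chain of three nitrogens, N3, N2 and N6. N3 carries a methyl group and is double-bonded to N2, which carries a second methyl group and the formal positive charge. N6 carries the formal negative charge and the acyl group. The partner in both members is one small alkyne: C5 is the terminal carbon with its hydrogen, and C8 carries a fluoromethyl group. Two bonds form, N3-C5 and N6-C8, joining the ends of the nitrogen chain to the ends of the alkyne. No bond breaks as drawn. N3-N2 drops to a single bond, and C5-C8 changes from a triple to a double bond. The changed group stands directly on N6, an atom that gains a bond, through its carbonyl carbon. Each product is a neutral five-membered ring of N3, N2, N6, C8 and C5, with a double bond between C5 and C8. It keeps the methyl groups on N3 and N2, the fluoromethyl group on C8 and the acyl group on N6.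

Every barrier below is an electronic energy in the gas phase; gaps of 1.0 kcal/mol or less are left uncalled; either member's barrier starts from the separated molecules; each structure is the one optimised at B3LYP-D3(BJ)/def2-SVP, whatever the level of its energy.

The trifluoroacetyl member's barrier stands at 12.2 kcal/mol and the acetyl member's at 8.9 kcal/mol at M06-2X/def2-TZVP; between the two lies a gap of 3.3 kcal/mol, the acetyl member being the lower.

At ωB97M-V/def2-TZVP, the trifluoroacetyl member has a barrier of 10.7 kcal/mol and the acetyl member one of 7.7 kcal/mol; the gap is 3.0 kcal/mol, and the lower barrier is the acetyl member's.

From M06-2X/def2-TZVP to ωB97M-V/def2-TZVP the trifluoroacetyl member's barrier moves by -1.5 kcal/mol and the acetyl member's by -1.2 kcal/mol: the gap (the acetyl member's barrier less the trifluoroacetyl member's) goes from -3.3 kcal/mol to -3.0 kcal/mol and so moves by 0.3 kcal/mol.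

Among 570 counted pairs that 377 reactions of the class form, the sizes of the moves have these medians: 1.0 kcal/mol for a barrier, 0.4 kcal/mol for a gap; for eight of ten gaps the move is 0.8 kcal/mol or less; 402 of the pairs have a gap that is called at M06-2X/def2-TZVP: at ωB97M-V/def2-TZVP the order is kept in 358 of these, turned round in none and too close to call in 44; this pair is one of those counted.

If a further pair of this class is in question, the gap at M06-2X/def2-TZVP stands for the gap at ωB97M-V/def2-TZVP, give or take 0.8 kcal/mol in eight cases of ten; the barriers themselves move at least twice as far: 1.0 kcal/mol in the median against 0.4 kcal/mol; the 0.8 kcal/mol comes from the spread of the gaps' moves and holds nothing of the error of either level.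

Here the gap moves by 0.3 kcal/mol and so lies within the 0.8 kcal/mol that eight of ten keep; the order of the two holds, with the acetyl member the lower at M06-2X/def2-TZVP as at ωB97M-V/def2-TZVP.

How often such an estimate holds was counted on some computed cases of the class; for further cases it may hold less often.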